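Which groups sit on the reacting atoms? The reaction as drawn is `C/[N+:5]([CH2-:7])=[CH:9]\C#N.CO[C:2](C)=[CH2:4]>>CO[C@:2]1(C)[C@H:9](C#N)[N:5](C)[CH2:7][CH2:4]1`.

The step drawn here, read from left to right, is a 1,3-dipolar cycloaddition of an azomethine ylide to an alkene.

What does the ylide bring? Its nitrogen, N5, carries the positive formal charge and a methyl group. One neighbour of N5 is C7, a methylene end with the negative formal charge. The other neighbour is C9, joined to N5 by a double bond, and C9 bears one hydrogen and a cyano group.

What does the alkene bring? Its double bond joins C2 and C4. C2 bears a methoxy group and a methyl group, and C4 is a methylene end with two hydrogens.

Which bonds change? Two bonds form, each joining an end of the ylide to a carbon of the alkene. C9-C2 forms between the two carbons that bear substituents, and C7-C4 forms between the two methylene ends. C2-C4 drops to a single bond, and the double bond between nitrogen and the cyano-bearing carbon becomes a single bond as well.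

What is new in the product? It has a five-membered ring of N5, C7, C4, C2 and C9, it carries no formal charges, and C2 and C9 are stereocentres.

What shape has the saddle point? It is exo, with methyl as the reference group on the alkene.

The two barriers are taken from the separated molecules; one level serves throughout, B3LYP-D3(BJ)/def2-SVP, for geometries and harmonic frequencies too; free energies are for ideal gases at 1 atm each, 298.15 K; in this class two molecules meet at the saddle point. A free energy of activation holds more than the electronic barrier: the changes in zero-point energy and thermal enthalpy, and the entropy change times minus the temperature. For this step the calculation gives 3.6 kcal/mol in electronic energy and 18.0 kcal/mol in free energy: its correction is +14.4 kcal/mol. +13.5 kcal/mol is the entropy term by itself: where two molecules moved and turned freely, one unit does so at the saddle point, and the rest has become vibration. +14.4 kcal/mol is the median correction over 62 of the class's steps, and +13.5 kcal/mol to +15.2 kcal/mol holds four in five of them; the step told here lies inside that range. With 14.4 kcal/mol added, the electronic barrier met the barrier in free energy within 0.9 kcal/mol in at least four of five counted steps; the same serves for a further step of the class. For this step the sum is 18.0 kcal/mol, the computed barrier 18.0 kcal/mol: a gap of 0.0 kcal/mol, inside the margin.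

How often such an estimate holds was counted on some computed cases of the class; for further cases it may hold less often.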